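I keep seeing several barriers quoted for one saddle point: which one is the barrier?

Each of them can be a correct number, provided it comes with its conditions, so let us go through them patiently, starting from the molecules. Here is the step as drawn: `C[C:4]#[N+:2][O-:7].FC(F)(F)/[N:5]=[CH:9]/c1ccccc1>>C[C:4]1=[N:2][O:7][C@H:9](c2ccccc2)[N:5]1C(F)(F)F`. In one partner, C4 carries a methyl group and sits in a triple bond to N2, which bears the positive charge, while O7 on N2 bears the negative charge. In the other partner, C9 carries a phenyl group and a hydrogen and is double-bonded to N5, which carries the trifluoromethyl group. Two bonds form, C4-N5 and O7-C9, and a ring of five atoms closes: C4, N2, O7, C9 and N5. N5-C9 drops to a single bond, and C4-N2 is drawn double in the product.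

The step drawn here, read from left to right, is a 1,3-dipolar cycloaddition of a nitrile oxide to an imine.

How high is the saddle point on the way to that ring? How far does the number move when the same structures go to another level of theory, or into a continuum solvent? And where does the path end?

We need a convention before any number means anything: energies are given in electronic energy at ωB97M-V/def2-TZVP//B3LYP-D3(BJ)/def2-SVP in the gas phase, unless something else is named, and a barrier is counted from the separated molecules. For this saddle point, the calculation has a barrier in electronic energy above the separated molecules at ωB97M-V/def2-TZVP//B3LYP-D3(BJ)/def2-SVP in the gas phase that comes to 10.0 kcal/mol.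

Now the level of theory, with the structures left untouched. Side by side, with the saddle point and the minima on both sides kept as optimised at B3LYP-D3(BJ)/def2-SVP, the barrier in electronic energy above the separated molecules in the gas phase comes to 6.6 kcal/mol at B3LYP-D3(BJ)/def2-SVP, 10.4 kcal/mol at B3LYP-D3(BJ)/def2-TZVP, 13.6 kcal/mol at M06-2X/def2-TZVP, 13.7 kcal/mol at ωB97X-D/def2-TZVP and 10.0 kcal/mol at ωB97M-V/def2-TZVP. Each of these can also be read against the level that produced the geometry. Taken one at a time, set against B3LYP-D3(BJ)/def2-SVP, B3LYP-D3(BJ)/def2-TZVP//B3LYP-D3(BJ)/def2-SVP raises the barrier, counted from the separated molecules, by 3.8 kcal/mol, both in electronic energy in the gas phase. In the same way, set against B3LYP-D3(BJ)/def2-SVP, M06-2X/def2-TZVP//B3LYP-D3(BJ)/def2-SVP raises the barrier, counted from the separated molecules, by 7.0 kcal/mol, both in electronic energy in the gas phase. The third comparison is of the same kind: set against B3LYP-D3(BJ)/def2-SVP, ωB97X-D/def2-TZVP//B3LYP-D3(BJ)/def2-SVP raises the barrier, counted from the separated molecules, by 7.1 kcal/mol, both in electronic energy in the gas phase.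

What happens when a continuum solvent enters? Start with acetonitrile, where going from the gas phase to a conductor-like polarizable continuum model of acetonitrile at B3LYP-D3(BJ)/def2-SVP, in electronic energy, raises the barrier, counted from the separated molecules, by 3.1 kcal/mol. With the other model of that solvent, going from the gas phase to the SMD (solvation model based on density) continuum model of acetonitrile at B3LYP-D3(BJ)/def2-SVP, in electronic energy, raises the barrier, counted from the separated molecules, by 2.9 kcal/mol. Toluene comes next, where going from the gas phase to a conductor-like polarizable continuum model of toluene at B3LYP-D3(BJ)/def2-SVP, in electronic energy, raises the barrier, counted from the separated molecules, by 1.6 kcal/mol. Its other model completes the set, and going from the gas phase to the SMD (solvation model based on density) continuum model of toluene at B3LYP-D3(BJ)/def2-SVP, in electronic energy, raises the barrier, counted from the separated molecules, by 2.3 kcal/mol.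

That leaves the far end of the path, the ring itself.

The path shows a -24.6 kcal/mol reaction energy in electronic energy between the minima at the two ends of the path at B3LYP-D3(BJ)/def2-SVP in the gas phase.

The same path shows a -32.7 kcal/mol reaction energy in electronic energy between the minima at the two ends of the path at ωB97M-V/def2-TZVP//B3LYP-D3(BJ)/def2-SVP in the gas phase.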